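Student: If I quote a barrier for this rearrangement, how does the number depend on the level it was computed at?

Tutor: Let us begin with the bonds. In `Cl/[CH:7]=[CH:4]\[CH2:1][O:9][CH:3]=[CH2:5]` one bond has to be made, C5-C7, the new bond between the methylene end of the vinyl ether and the carbon that bears chlorine. One bond has to go: O9-C1 breaks, and with it the link between the oxygen and the allylic methylene group. The four bonds in between change their order. C3-O9 rises to a double bond, which gives the aldehyde of the product. C1-C4 rises to a double bond, which gives the new vinyl group. C5-C3 drops to a single bond, and C4-C7 drops to a single bond as well. What comes out is `Cl[C@@H:7]([CH2:5][CH:3]=[O:9])[CH:4]=[CH2:1]`, in which C7 carries chlorine, the vinyl group and the chain that ends in the aldehyde. At the saddle point the reacting atoms C1, C4, C7, C5, C3 and O9 form a ring of six atoms, and its shape is a boat.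

The saddle point and the minima on both sides were optimised at B3LYP-D3(BJ)/def2-SVP in the gas phase. Every other level then evaluates those same structures. Two questions are open. How high is the climb at each level? And how far does each stand from the value of the geometry's own level?

A word on conventions comes before any energy: barriers are counted from the reactant at its lowest located minimum; unless something else is named they are given in electronic energy, in the gas phase, at B3LYP-D3(BJ)/def2-SVP.

For the climb itself, with the saddle point and the minima on both sides kept as optimised at B3LYP-D3(BJ)/def2-SVP, the barrier in electronic energy above the reactant at its lowest located minimum in the gas phase comes to 35.3 kcal/mol at B3LYP-D3(BJ)/def2-SVP, 36.2 kcal/mol at B3LYP/6-31G(d), 37.4 kcal/mol at B3LYP/def2-SVP, 33.4 kcal/mol at B3LYP-D3(BJ)/def2-TZVP, 43.3 kcal/mol at M06-2X/def2-TZVP and 41.8 kcal/mol at ωB97M-V/def2-TZVP.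

The energy of the whole step is the next thing to ask about. The geometry's own level yields a reaction energy of -14.5 kcal/mol in electronic energy between the separate, relaxed molecules of the two sides at B3LYP-D3(BJ)/def2-SVP in the gas phase. On the triple-zeta side, the same dispersion-corrected method returns a reaction energy of -15.4 kcal/mol in electronic energy between the separate, relaxed molecules of the two sides at B3LYP-D3(BJ)/def2-TZVP//B3LYP-D3(BJ)/def2-SVP in the gas phase.

Now to the second question, taking the levels in the order of their names. To start, going from B3LYP-D3(BJ)/def2-SVP to B3LYP/6-31G(d)//B3LYP-D3(BJ)/def2-SVP, in electronic energy in the gas phase, moves the barrier, counted from the reactant at its lowest located minimum, by 0.9 kcal/mol, which counts as about the same. What the dispersion term contributes can be told apart: at B3LYP-D3(BJ)/def2-SVP, in electronic energy, the D3(BJ) dispersion term lowers the barrier, counted from the reactant at its lowest located minimum, by 2.1 kcal/mol. Next, going from B3LYP-D3(BJ)/def2-SVP to B3LYP-D3(BJ)/def2-TZVP//B3LYP-D3(BJ)/def2-SVP, in electronic energy in the gas phase, lowers the barrier, counted from the reactant at its lowest located minimum, by 1.9 kcal/mol. Then comes a different method, and going from B3LYP-D3(BJ)/def2-SVP to M06-2X/def2-TZVP//B3LYP-D3(BJ)/def2-SVP, in electronic energy in the gas phase, raises the barrier, counted from the reactant at its lowest located minimum, by 8.0 kcal/mol. For the remaining one, going from B3LYP-D3(BJ)/def2-SVP to ωB97M-V/def2-TZVP//B3LYP-D3(BJ)/def2-SVP, in electronic energy in the gas phase, raises the barrier, counted from the reactant at its lowest located minimum, by 6.5 kcal/mol.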